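In the reaction `CO/[CH:2]=[CH:4]/[CH2:3][O:1][C:5]#[N:6]>>CO[C@@H:2]([CH:4]=[CH2:3])[N:6]=[C:5]=[O:1]`, a methoxy group sits on C2, one carbon of the C2-C4 double bond, which is drawn with the E configuration. C4 bears one hydrogen and the methylene carbon C3. C3 bears two hydrogens and the oxygen O1, and O1 carries the cyano group, in which C5 is triple-bonded to N6. As drawn, from left to right, this step is a [3,3]-sigmatropic rearrangement of an allylic cyanate or thiocyanate to an isocyanate or isothiocyanate. Read from the nitrogen, the reacting atoms make up an open chain in the reactant: N6, C5, O1, C3, C4, C2. The allyl unit is C2, C4 and C3, and the cyanate unit is O1, C5 and N6; the two units are joined through O1-C3. That bond breaks, and the new bond N6-C2 forms between the terminal nitrogen of the cyano group and the carbon that bears the methoxy group. At the saddle point the six reacting atoms form a ring of six atoms. C3-C4 rises to a double bond and C4-C2 drops to a single bond, so the carbon-carbon double bond of the allyl unit changes its place. In the cyanate unit, C5-O1 rises to a double bond, and N6-C5 goes from a triple to a double bond. No hydrogen moves, and the methoxy group stays on C2. In the product, C3 is a terminal methylene carbon and O1 is the terminal atom of an isocyanate group. C2 is now a stereocentre, bearing hydrogen, the methoxy group, the vinyl group and N6.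

Gas phase, electronic energies, barriers from the reactant at its lowest located minimum; the geometries come from B3LYP-D3(BJ)/def2-SVP. Between B3LYP/def2-SVP and B3LYP-D3(BJ)/def2-SVP this step's barrier moves by -1.5 kcal/mol: from 9.4 kcal/mol to 7.9 kcal/mol. Over 165 steps of the class, computed alike, that change has a median of -1.8 kcal/mol; its middle eight tenths run from -2.7 kcal/mol to -0.8 kcal/mol: this step lies inside that span. Add the class's median to a barrier at B3LYP/def2-SVP: in eight of ten or more of these steps the sum lay within 1.0 kcal/mol of the barrier at B3LYP-D3(BJ)/def2-SVP; on a next step of the class allow for as much. For this step the sum is 7.6 kcal/mol and the barrier at B3LYP-D3(BJ)/def2-SVP 7.9 kcal/mol: 0.3 kcal/mol apart, within the allowance.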